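Every bond of this molecule survives the step, and start and end carry the same drawing, with the same ring systems and the same substituents: `c1(ccc2c([n:4][n:9]([c:7]2[cH:2]1)-[c:1]1[c:6]([F:8])ccc([cH:3]1)F)-c1c(cc(cc1)O)O)O`. The moving part is the bond N9-C1. On the N9 side stands a fused ring system, a benzene ring sharing an edge at C7 with a ring that holds N9 and N4 side by side. That benzene ring carries a hydroxyl group on the carbon beyond the one bearing H2. The carbon bonded to N4 carries a further phenyl ring with hydroxyl groups, and this ring sits away from the moving bond. On the C1 side stands a phenyl ring with fluorine substituents. Turning about N9-C1 carries each edge of this ring past an edge of the fused system. The motion is the passage of two joined aromatic rings through a common plane. Around N9-C1, N4 is bare, C7 belongs to a fused ring, C3 bears a hydrogen and C6 bears a fluorine. The origin of the energies and coordinates is OrbMol v2, a neural network potential. The drawing settles the atoms and leaves the shape open. Which atoms face each other as the rings pass? What angle do the ring planes make at each point? Which contacts tighten on each edge, and to what distance? Does the angle at C1 or the length of N9-C1 give way? How far above the start does the passage lie, and where does the end lie? Take the passage first. At the saddle point C7 faces C3 and N4 faces C6. At the transition state the torsion angle C7-N9-C1-C6 comes to -179°. The angle between the two ring planes reads 1° at the saddle, against about 50° in the first minimum and about 55° in the second minimum. The contacts come next. On the edge where C7 faces C3, the closest contact at the saddle point is H2···H3 at 1.75 Å. Where N4 passes C6, N4···F8 closes to 2.56 Å in the transition structure. The potential imitates ωB97M-V in def2-TZVPD. Now the bond itself and the angle beside it. N9-C1 keeps the value 1.41 Å from start to end. The angle N9-C1-C6 is 121° in the first minimum, 123° in the transition structure and 121° in the second minimum. The energies come last. The scale is gas-phase electronic energy, from the starting form. The molecule crosses a saddle point 6.2 kcal/mol above the start. The path began from a single initial conformer. The end minus the start comes to 0.4 kcal/mol, and the two count as level. A second flat form, C7 beside C6, was left out.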